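`C[C:4]1=[C:1](Oc2ccccc2)[CH2:6]O[CH2:8]1>>C[c:4]1[c:1](Oc2ccccc2)[cH:6]o[cH:8]1.[H][H]`

`C[C:4]1=[C:1](C2CCCC2)[CH2:6]O[CH2:8]1>>C[c:4]1[c:1](C2CCCC2)[cH:6]o[cH:8]1.[H][H]`

Each of the two reactions drawn here, read from left to right, is a loss of dihydrogen from a five-membered ring (a 1,4-elimination across the ring).

Both the phenoxy member and the cyclopentyl member start from the same skeleton: a dihydrofuran ring of five atoms, built from C4, C1, C6, the ring oxygen and C8, with a double bond between C1 and C4 and a methyl group on C4. C6 and C8 are methylene carbons, and each is bonded to the ring oxygen. In both reactions, H6-C6 breaks, C8-H8 breaks and H6-H8 forms, so each methylene carbon gives up one hydrogen and the two hydrogens depart as dihydrogen. Within the ring, C1-C4 drops to a single bond, while C6-C1 and C4-C8 each rise to a double bond. The one group that is changed sits on C1. This atom carries no reacting hydrogen; it is bonded directly to C6 and is separated from C8 by C4. In the phenoxy member, an oxygen atom links C1 to a benzene ring; in the cyclopentyl member, C1 is bonded to a saturated ring of five carbons. The organic product of each reaction is a furan, with the methyl group on C4 and the phenoxy or cyclopentyl group on C1.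

No structure is optimised anew for the other kind of energy: geometries and harmonic frequencies are those of B3LYP-D3(BJ)/def2-SVP; which barrier is the lower is said only for gaps over 1.0 kcal/mol; the two barriers have the same kind of zero: the reactant at its lowest located minimum; every barrier below is computed at B3LYP-D3(BJ)/def2-SVP in the gas phase; the free energies are for 298.15 K, each molecule taken as an ideal gas at 1 atm. In electronic energy the barrier is 51.6 kcal/mol for the phenoxy member and 51.8 kcal/mol for the cyclopentyl member: 0.2 kcal/mol apart, and so too close to call. The barriers in free energy are 48.1 kcal/mol for the phenoxy member and 46.6 kcal/mol for the cyclopentyl member; the gap is 1.5 kcal/mol, and the lower barrier is the cyclopentyl member's. Going from electronic energy to free energy, the barrier of the phenoxy member moves by -3.5 kcal/mol, that of the cyclopentyl member by -5.2 kcal/mol; the cyclopentyl member's barrier less the phenoxy member's makes a gap of +0.2 kcal/mol before the change and of -1.5 kcal/mol after, a move of 1.7 kcal/mol. For the 213 pairs counted in this class, which 178 reactions make up, barriers move by 4.1 kcal/mol in the median, gaps by 0.3 kcal/mol, each taken without its sign; in eight of ten pairs the gap moves by 0.6 kcal/mol at most; where the gap is called in electronic energy, in 60 pairs, the order holds in free energy in 41, turns in none and is too close to call in 19; this pair is among those counted. For a further pair of this class, the gap in free energy is usually found within 0.6 kcal/mol of the gap in electronic energy; a single barrier is another matter: its median move, 4.1 kcal/mol, is at least twice the gap's, 0.3 kcal/mol; these numbers leave aside how near the harmonic treatment comes to the truth. With 1.7 kcal/mol, the move of this pair's gap lies beyond the allowance of 0.6 kcal/mol; too close to call in electronic energy, the pair's order is called in free energy: the cyclopentyl member has the lower barrier.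

How often such an estimate holds was counted on some computed cases of the class; for further cases it may hold less often.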